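`C[C@H:2]1[C:8](=O)[CH:5]=[C:4]1c1cccc(C(F)(F)F)c1>>C/[CH:2]=[C:4](\c1cccc(C(F)(F)F)c1)[CH:5]=[C:8]=O`

`CO[C:4]1=[CH:5][C:8](=O)[C@H:2]1C>>CO/[C:4]([CH:5]=[C:8]=O)=[CH:2]\C`

One class holds both reactions shown: taken from left to right as drawn, either one is an electrocyclic ring opening of a cyclobutenone to a vinylketene.

Note to self: the skeleton and the bond changes are the same in the two members, and one description covers both. Left-hand side: a four-membered ring holding a carbonyl group and a ring double bond. By label, C2 carries the methyl group and one hydrogen, C8 is the carbonyl carbon, C5 carries one hydrogen, and C4 carries the varied group. C2 is bonded to C8 and to C4, and C5 sits between C8 and C4. Right-hand side: an open chain, its atoms in the order C2, C4, C5, C8, with the methyl group at the C2 end and the oxygen at the C8 end.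

Bond changes, then. C8-C2 breaks, and the ring is gone. C4-C2 rises to a double bond, C8-C5 rises to a double bond, and C5-C4 drops to a single bond. On the right-hand side C8 has two double bonds, one to C5 and one to oxygen.

The one group that changes from member to member stands on C4, an atom whose bonds change, and it stands directly on that atom on both sides of each reaction. In the 3-(trifluoromethyl)phenyl member it is a benzene ring joined to C4 through one ring carbon. The trifluoromethyl group is further off, meta to that ring carbon. In the methoxy member the oxygen of the methoxy group is bonded to C4.

Structures are not part of the comparison: reactants and products are the gas-phase ones in both media; both reaction energies are defined alike: the difference between the reactant and the product, each at its lowest located minimum, with the left-hand side subtracted; a difference of 1.0 kcal/mol or less is too close to call; above that, the lower reaction energy is the more negative or less positive one; the level B3LYP-D3(BJ)/def2-SVP and electronic energy are common to the four reaction energies.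

The 3-(trifluoromethyl)phenyl member has a reaction energy of 0.1 kcal/mol in the gas phase, the methoxy member one of 5.1 kcal/mol, so that the 3-(trifluoromethyl)phenyl member lies 5.0 kcal/mol lower.

The 3-(trifluoromethyl)phenyl member's reaction energy in a conductor-like polarizable continuum model of toluene amounts to 1.6 kcal/mol, the methoxy member's to 6.8 kcal/mol; the 3-(trifluoromethyl)phenyl member's reaction energy is the lower of the two, by 5.2 kcal/mol.

The difference, the methoxy member's reaction energy less the 3-(trifluoromethyl)phenyl member's, is itself a reaction energy: that of a formal exchange, the methoxy member's reaction run forwards and the 3-(trifluoromethyl)phenyl member's run backwards.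

As the medium changes, the 3-(trifluoromethyl)phenyl member's reaction energy shifts by +1.5 kcal/mol, the methoxy member's by +1.7 kcal/mol: the difference goes from +5.0 kcal/mol to +5.2 kcal/mol, a change of 0.2 kcal/mol.

For this class the count runs over 275 pairs, which draw on 256 reactions: a pair's difference changes by a median of 0.3 kcal/mol, against 1.0 kcal/mol for a reaction energy alone, both as sizes; in eight pairs out of ten the change is 0.5 kcal/mol or less; a lower member is named in the gas phase in 198 pairs; in the conductor-like model of toluene that member stays lower in 188, gives way in none, and the call is too close in 10; this pair is part of that count.

On a further pair from this class, carry the difference in the gas phase over unchanged; eight times out of ten the difference in the conductor-like model of toluene lies within 0.5 kcal/mol of that; the ranking is kept in 188 of 198 ranked pairs; for a single reaction energy the median shift is 1.0 kcal/mol, two times the difference's 0.3 kcal/mol or more; what is measured is the change of medium, not the error of the continuum model.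

For this pair the rule is off by 0.2 kcal/mol, a miss within the 0.5 kcal/mol that covers eight pairs in ten; in the gas phase as in the conductor-like model of toluene, the lower reaction energy belongs to the 3-(trifluoromethyl)phenyl member.

How often such an estimate holds was counted on some computed cases of the class; for further cases it may hold less often.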